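`O=[C:6]=[CH2:8].N=[C:5]=[N:7][CH:4]=[O:2]`

Six atoms make up the ring of reacting atoms at the saddle point: C8, C6, O2, C4, N7 and C5. Two of them, C6 and C8, come from `C=C=O`; the other four come from `N=[C:5]=[N:7][CH:4]=[O:2]`, where O2 is the oxygen of the formyl group, C4 its carbon, N7 the nitrogen joined to C4, and C5 the carbon that stands between two nitrogen atoms. The labelled equation is `O=[C:6]=[CH2:8].N=[C:5]=[N:7][CH:4]=[O:2]>>[H]/N=[C:5]1\[N:7]=[CH:4][O:2][C:6](=O)[CH2:8]1`. Two bonds form. C8-C5 forms between the methylene end and the central carbon of the carbodiimide unit, and C6-O2 forms between the carbonyl carbon and the formyl oxygen. Within the drawn structures C8-C6 drops to a single bond, C4-O2 drops to a single bond, C5-N7 drops to a single bond, and C4-N7 rises to a double bond. The product `[H]/N=[C:5]1/[CH2:8][C:6](=O)[O:2][CH:4]=[N:7]1` keeps both exocyclic groups, the carbonyl oxygen on C6 and the imine nitrogen on C5.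

The saddle point and the minima on both sides were optimised at B3LYP-D3(BJ)/def2-SVP; every other level enters as a single point on those geometries. How high is the barrier of this one step, and by how much does the number differ from level to level? What does the dispersion term contribute? On conventions, barriers are counted from the separated molecules; unless something else is named they are given in electronic energy, in the gas phase, at B3LYP-D3(BJ)/def2-SVP.

The shifts are taken before the barriers. For the dispersion term, the finding is that at B3LYP-D3(BJ)/def2-SVP, in electronic energy, the D3(BJ) dispersion term lowers the barrier, counted from the separated molecules, by 5.4 kcal/mol. For the remaining level, set against B3LYP-D3(BJ)/def2-SVP, ωB97M-V/def2-TZVP//B3LYP-D3(BJ)/def2-SVP raises the barrier, counted from the separated molecules, by 5.2 kcal/mol, both in electronic energy in the gas phase.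

As for the barriers themselves, on the geometries optimised at B3LYP-D3(BJ)/def2-SVP, the saddle point's and those of the minima on both sides, the barrier in electronic energy above the separated molecules in the gas phase comes to 7.8 kcal/mol at B3LYP-D3(BJ)/def2-SVP, 13.2 kcal/mol at B3LYP/def2-SVP and 13.1 kcal/mol at ωB97M-V/def2-TZVP.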